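What does a dimethoxyboryl group on one alkyne carbon do to the transition state of a ring addition?

The reaction is drawn as `O=c1o[cH:6][cH:4][cH:2][cH:8]1.COB(OC)[C:7]#[CH:3]>>COB(OC)[C:7]1=[CH:3][C@@H:8]2C(=O)O[C@H:6]1[CH:4]=[CH:2]2`. The ring `O=c1[cH:8][cH:2][cH:4][cH:6]o1` meets the alkyne `[CH:3]#[C:7]B(OC)OC`, and two bonds form: C8-C3 and C6-C7. C6 stands next to the ring oxygen, C8 next to the carbonyl carbon. In the product C2-C4 rises to a double bond, C2-C8 and C4-C6 drop to single bonds, and C3-C7 drops from a triple to a double bond. The second member has the same ring and the alkyne `C#C`, with hydrogen in place of the dimethoxyboryl group.

The group that varies sits on C7, an atom that gains a bond. Its neighbour C3 gains the other new bond and carries hydrogen in both members. Does the barrier change with the group, does each new bond keep its length, and do the two bonds still come on evenly?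

The barrier comes up for an answer here. The setting, unless another is named: electronic energy, ωB97M-V/def2-TZVP//B3LYP-D3(BJ)/def2-SVP, the gas phase, with a barrier measured from the separated molecules. For this pair, going from the hydrogen member to the dimethoxyboryl member lowers the barrier in electronic energy above the separated molecules at ωB97M-V/def2-TZVP//B3LYP-D3(BJ)/def2-SVP in the gas phase by 3.1 kcal/mol, from 23.3 kcal/mol to 20.2 kcal/mol. With the method behind the geometries, the barrier in electronic energy above the separated molecules at B3LYP-D3(BJ)/def2-SVP in the gas phase for the dimethoxyboryl member, 15.7 kcal/mol, is lower than that for the hydrogen member, 19.6 kcal/mol.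

The group stands on C7. The next bond to ask about is C6-C7. How long is it at the saddle point of each member? C6-C7 at the transition state of the dimethoxyboryl member, 2.31 Å, is longer than that bond at the transition state of the hydrogen member, 2.18 Å.

The other new bond runs from C3, the carbon beside the group. How long is C8-C3 in each member? C8-C3 at the transition state of the hydrogen member, 2.27 Å, is longer than that bond at the transition state of the dimethoxyboryl member, 2.07 Å.

How do the two distances stand within one transition state? C8-C3 at the transition state of the hydrogen member, 2.27 Å, is longer than C6-C7, 2.18 Å, whereas C8-C3 at the transition state of the dimethoxyboryl member, 2.07 Å, is shorter than C6-C7, 2.31 Å.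

Bond orders come next, and by bond order is meant the Wiberg bond order in the IAO basis, at B3LYP-D3(BJ)/def2-SVP. How far have the new bonds come, and how evenly? The mean share of their change in bond order that the two forming bonds have made at the transition state of the hydrogen member, 34%, and that at the transition state of the dimethoxyboryl member, 37%, are about the same, and the transition state is early in both members. For the evenness of the two new bonds, the synchronicity at the transition state of the dimethoxyboryl member, 0.85, is smaller than that at the transition state of the hydrogen member, 0.94.

Where does the step end? Each member closes a bridged product, `COB(OC)C1=C[C@H]2C=C[C@@H]1OC2=O` and `O=C1O[C@H]2C=C[C@@H]1C=C2`. For the whole step, the reaction energy in electronic energy between the separate, relaxed molecules of the two sides at ωB97M-V/def2-TZVP//B3LYP-D3(BJ)/def2-SVP in the gas phase for the dimethoxyboryl member, -34.6 kcal/mol, is higher than that for the hydrogen member, -39.2 kcal/mol.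

Does the C8-C3 distance at the transition state go along with the barrier in this pair?

In this pair the lower barrier in electronic energy above the separated molecules at ωB97M-V/def2-TZVP//B3LYP-D3(BJ)/def2-SVP in the gas phase goes with the shorter C8-C3 distance at the transition state.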